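How high is the barrier to turning this molecule about the bond between two of its five-membered rings? Begin with the drawing: `c1ccc(-c2nn[nH]n2)c(c1)-c1ccc(cc1)Cn1[c:3]([c:2](-[n:6]2[c:9]([CH3:7])cc[c:4]2[CH3:1])[n:8]c1CCC)[CH2:5]O`. Read N6-C2 as the moving part, the bond that joins the nitrogen of a pyrrole ring to a carbon of an imidazole ring. The motion is the passage of two linked aromatic rings through a common plane. Next to the axis, C9 bears a methyl group, C4 bears a methyl group, N8 is bare and C3 bears a methylene carbon. Going through the plane brings C4 past N8 and C9 past C3. The source of structures and energies is OrbMol v2, which is a neural network potential.

The forecaster began from the link between the five-membered rings and pictured them standing almost at right angles at the start, reasoning that the lone pair on N6 was already committed to its own ring and offered little conjugation to set against the repulsion of the flanking groups. A tilt away from the exact right angle seemed likely, with the hydroxyl group leaning toward the electron-rich pyrrole face for a weak attraction. In the flat form, the forecaster judged the methyl on C4 pressing against the lone pair of N8 a tolerable contact, and the methyl on C9 meeting the hydroxymethyl carbon on C3 head-on the dominant cost. The wide outer angles of five-membered rings, the thinking ran, splayed these groups apart and made the clash much milder than in a pair of six-membered rings. The hydroxymethyl group could also turn its hydrogens and oxygen out of the plane, while it and the methyl bent away from each other and the rings buckled a little. These relaxations led the forecaster to a moderate barrier, with the C9 side setting its height.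

Now the calculation takes over from the forecast. The potential imitates ωB97M-V with def2-TZVPD. Here is what it gave. Counting starts at the first minimum, in gas-phase electronic energy, unless noted. The search located a saddle point 16.2 kcal/mol above the start in electronic energy. The barrier is that of a single initial conformer. The guess for the barrier in electronic energy, 15.0 kcal/mol, proved 1.2 kcal/mol too low. The same step carries a barrier of 18.9 kcal/mol in free energy at 298 K, Grimme's treatment of low modes. The end minus the start is 0.0 kcal/mol in electronic energy, too little to call one the lower. The free energy of the step at 298 K comes to 0.0 kcal/mol.

Turn now to the geometry along the path. The twist of one ring against the other reads 4° at the top, against about 75° at the outset and about 70° at the finish. For the twist at the start the forecast stood at 82°, about 7° too wide. The torsion angle C4-N6-C2-C3 measures 173° at the top. Where C4 passes N8, H1···N8 closes to 2.51 Å at the top. On the edge where C9 faces C3, the closest contact at the top is H7···H5 at 1.91 Å. At the outset the angle N6-C2-C3 is 126°, at the top 135°, at the finish 127°. At the outset N6-C2 is 1.41 Å, at the top 1.42 Å, at the finish 1.41 Å. One ring is symmetric about the axis in the drawing, so a turn in the opposite sense brings equivalent atoms together; it was not computed.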